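Notes to self on `C/[N+:5]([CH2-:3])=[CH:7]\C#N.CO[CH:4]=[CH2:6]>>CO[C@@H:4]1[CH2:3][N:5](C)[C@@H:7](C#N)[CH2:6]1`, starting from what sits where. In `C/[N+:5]([CH2-:3])=[CH:7]\C#N` the positively charged N5 carries a methyl group and stands between two carbons: C3, a bare methylene end with the formal negative charge, and C7, which bears one hydrogen and the cyano group. In `CO[CH:4]=[CH2:6]` the methoxy group sits on C4, while C6 is the unsubstituted methylene end of the double bond.

Reading the product `CO[C@@H:4]1[CH2:3][N:5](C)[C@@H:7](C#N)[CH2:6]1`, C7-C6 forms and C3-C4 forms. The cyano-bearing carbon is joined to the unsubstituted end of the alkene, and the bare methylene end of the first molecule is joined to the methoxy-bearing carbon. C6-C4 drops to a single bond, and N5-C7 drops to a single bond. The outcome is a five-membered ring holding one nitrogen, with the methoxy and cyano groups on ring carbons that are separated by the methylene C6. The saddle point located for this step is the exo one.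

Bookkeeping: the saddle point and the minima on both sides were optimised at B3LYP-D3(BJ)/def2-SVP, and every other level named below is a single point on those structures. Convention for everything that comes next: barriers are counted from the separated molecules; unless something else is named they are given in electronic energy, in the gas phase, at B3LYP-D3(BJ)/def2-SVP.

Questions I want answered. How high is the barrier at the geometry's own level? What does each of the other levels give for this same saddle point? How large is each shift against the geometry's own level, and which way does it go?

Barriers, going through the levels by name: the barrier in electronic energy above the separated molecules in the gas phase, always with the saddle point and the minima on both sides as optimised at B3LYP-D3(BJ)/def2-SVP, comes to 3.7 kcal/mol at B3LYP-D3(BJ)/def2-SVP, 10.3 kcal/mol at B3LYP/6-31G(d), 4.1 kcal/mol at M06-2X/6-31G(d), 7.0 kcal/mol at M06-2X/def2-TZVP and 6.6 kcal/mol at ωB97M-V/def2-TZVP.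

Reaction energies get their own paragraph. The geometry's own level yields a -53.0 kcal/mol reaction energy in electronic energy between the separate, relaxed molecules of the two sides at B3LYP-D3(BJ)/def2-SVP in the gas phase. The next entry is a -49.9 kcal/mol reaction energy in electronic energy between the separate, relaxed molecules of the two sides at B3LYP/6-31G(d)//B3LYP-D3(BJ)/def2-SVP in the gas phase. Then comes a -64.0 kcal/mol reaction energy in electronic energy between the separate, relaxed molecules of the two sides at M06-2X/6-31G(d)//B3LYP-D3(BJ)/def2-SVP in the gas phase. With the other basis set on that list I have a -56.5 kcal/mol reaction energy in electronic energy between the separate, relaxed molecules of the two sides at M06-2X/def2-TZVP//B3LYP-D3(BJ)/def2-SVP in the gas phase. The remaining entry is a -61.3 kcal/mol reaction energy in electronic energy between the separate, relaxed molecules of the two sides at ωB97M-V/def2-TZVP//B3LYP-D3(BJ)/def2-SVP in the gas phase.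

Now the shifts of the barrier, same order of levels. Set against B3LYP-D3(BJ)/def2-SVP, B3LYP/6-31G(d)//B3LYP-D3(BJ)/def2-SVP raises the barrier, counted from the separated molecules, by 6.6 kcal/mol, both in electronic energy in the gas phase. Set against B3LYP-D3(BJ)/def2-SVP, M06-2X/6-31G(d)//B3LYP-D3(BJ)/def2-SVP moves the barrier, counted from the separated molecules, by 0.4 kcal/mol, which counts as about the same, both in electronic energy in the gas phase. Set against B3LYP-D3(BJ)/def2-SVP, M06-2X/def2-TZVP//B3LYP-D3(BJ)/def2-SVP raises the barrier, counted from the separated molecules, by 3.2 kcal/mol, both in electronic energy in the gas phase. Set against B3LYP-D3(BJ)/def2-SVP, ωB97M-V/def2-TZVP//B3LYP-D3(BJ)/def2-SVP raises the barrier, counted from the separated molecules, by 2.9 kcal/mol, both in electronic energy in the gas phase.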